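A: From `c1(-c2ncccc2)c(n[n:5]c2n[nH]c(N)c12)-c1ccccn1.N(C(=O)[CH2:8][Cl:9])C>>c1(-c2c3c([n+:5](nc2-c2ccccn2)[CH2:8]C(=O)NC)n[nH]c3N)ncccc1.[Cl-:9]` the forecaster reasoned that N5 should attack C8 from the back as C8-Cl9 breaks. The drawing shows an SN2 attack on an alkyl halide by a pyridine-type nitrogen.

B: Which atoms take part, as drawn?

A: N5 is a ring nitrogen of the substrate. C8 is the methylene carbon of the chloroacetamide, bonded to Cl9. N5-C8 forms and C8-Cl9 breaks. In the product N5 carries a formal positive charge, and the chloride stands apart.

B: What should set the height of the barrier?

A: The forecaster reasoned that two neutral partners would become a cation and a chloride. It expected only the partners themselves to ease that separation of charge. The forecaster argued that the amide carbonyl next to C8 should lower the barrier by mixing with the carbon-chlorine antibonding orbital. It reasoned that the amide hydrogen should lean toward the departing chloride.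

B: And on the nitrogen side?

A: The forecaster judged N5 to be a weak base in a diazine carrying two pyridyl rings. It expected the fused amino-pyrazole to donate electron density. The neighbouring ring nitrogen should raise the energy of the attacking lone pair. The large ring system should spread the positive charge. The forecaster assumed that contacts between the partners would be partly given up at the saddle point, which would add to the barrier. The forecaster concluded that these effects would balance into one figure.

B: And the geometry?

A: The forecaster reasoned that a displacement separating charge should have C8-Cl9 stretched and N5-C8 somewhat advanced at the transition state.

B: What does the calculation say?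

A: Behind both energies and geometries stands OrbMol v2, which is a neural network potential. Barriers count from the partners' complex, as gas-phase electronic energy, except where stated.

B: How high is the step?

A: The computation gives a 32.2 kcal/mol barrier. The blind guess of 25.0 kcal/mol for the barrier proved 7.2 kcal/mol too low. A single starting conformer stands behind the barrier.

B: How far have the two bonds changed at the saddle point?

A: GFN2-xTB provided both the charges and the Wiberg bond orders. The structure there has N5-C8 with a bond order of 0.40 at the saddle point and C8-Cl9 with a bond order of 0.45. Around C8 the computed geometry shows an angle N5-C8-Cl9 of 167° in the transition structure.

B: What are the lengths of the forming bond?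

A: The computed structures have an N5-C8 separation of 1.46 Å at the product end and N5-C8 at 1.95 Å in the transition structure. The guess of 1.95 Å for N5-C8 was right to the printed digit.

B: And the breaking bond?

A: For this one the computation gives a C8-Cl9 separation of 1.79 Å at the path's start and C8-Cl9 at 2.37 Å at the saddle point. The forecast of 2.30 Å for C8-Cl9 was 0.07 Å too short. The potential was fitted to ωB97M-V with def2-TZVPD.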